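On seeing `C=[C:1](C)[NH:9][C:3](=[O:4])C(C)(C)C` set against `[H]/[N:9]=[C:3](/[O:4][C:1](=C)C)C(C)(C)C`, the forecaster thought of a carbon group walking across the amide unit. The drawn structures say what has to happen. C1 is the substituted carbon of the isopropenyl group; it carries a methyl group and a terminal methylene, and in the starting material it is attached to N9. N9 is attached to C3, which bears the tert-butyl group and the double bond to O4. In the product the isopropenyl group hangs on O4, and N9 keeps its hydrogen. The bond C1-N9 breaks and the bond C1-O4 forms, all in one step. In the same step C3-N9 rises to a double bond, and C3-O4 drops to a single bond. The reacting atoms C1, N9, C3 and O4 form a ring of four atoms at the transition state.

The forecaster reasoned that a shift through so small a ring is geometrically constrained and gets no special stabilisation at the saddle point. It therefore expected a high barrier, above what a wider ring or a bimolecular route would cost. The forecaster thought that the vinyl part of the migrating group might steady a partly cationic C1 a little. The tert-butyl group was thought to be mainly a bystander that would slightly disfavour the tight ring. The forecaster argued that the product gives up the special stability of the amide and should therefore lie above the starting material. From that it expected a late transition state, on the product side of the midpoint. The new bond to oxygen should then be already short, and the old bond to nitrogen should be already long. The forecaster guessed that the distance to nitrogen would be the longer of the two partial bonds.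

Now to the optimised saddle point, beginning with the geometry of the ring. The bond being made starts from nothing and ends as C1-O4 at 1.39 Å at the product end of the path. On the way the calculation finds C1-O4 at 1.83 Å at the transition state. For this distance, the forecast of 1.82 Å for C1-O4 was 0.01 Å too short, which counts as a hit. The bond being given up begins as C1-N9 at 1.41 Å at the reactant end of the path. At the saddle point the optimised structure has C1-N9 at 1.91 Å at the transition state. The forecast of 1.98 Å for C1-N9 was 0.07 Å too long, which counts as a hit.

Distances alone do not say how much bonding is left or already there. A word on conventions is needed here: charges are IAO charges and bond orders are Wiberg bond orders in the IAO basis, at B3LYP-D3(BJ)/def2-SVP. The migrating carbon is tied to its two partners through C1-O4 with a bond order of 0.48 at the transition state and C1-N9 with a bond order of 0.47. The backbone of the amide unit shows C3-N9 with a bond order of 1.57 and C3-O4 with a bond order of 1.32. Counted as progress, C1-O4 stands at 50% of its change in bond order, and C1-N9 stands at 56% of its change in bond order. In the calculation, the two forming and breaking bonds have made 53% of their change in bond order on average. The four changes come with a synchronicity of 0.94 at the transition state. As to where the saddle point sits along the path, the blind forecast that the transition state would be late does not hold: this is a central transition state.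

The charges can be followed atom by atom. The migrating carbon goes from C1 with a charge of 0.14 e at the reactant end of the path to C1 with a charge of 0.25 e at the transition state. The nitrogen it leaves goes from N9 with a charge of -0.29 e at the reactant end of the path to N9 with a charge of -0.43 e at the transition state. The oxygen it reaches goes from O4 with a charge of -0.48 e at the reactant end of the path to O4 with a charge of -0.43 e at the transition state.

What remains is the cost in energy. For everything that comes next, the level is ωB97M-V/def2-TZVP//B3LYP-D3(BJ)/def2-SVP in the gas phase and the energies are given in electronic energy, unless something else is named; a barrier is counted from the minimum at the reactant end of the path. The two ends of the path are separated by a reaction energy of 16.9 kcal/mol in electronic energy between the minima at the two ends of the path at ωB97M-V/def2-TZVP//B3LYP-D3(BJ)/def2-SVP in the gas phase. The climb to the four-membered saddle point comes out as a 62.6 kcal/mol barrier in electronic energy above the minimum at the reactant end of the path at ωB97M-V/def2-TZVP//B3LYP-D3(BJ)/def2-SVP in the gas phase. On that height, the blind forecast of 48.0 kcal/mol for the barrier in electronic energy above the minimum at the reactant end of the path at ωB97M-V/def2-TZVP//B3LYP-D3(BJ)/def2-SVP in the gas phase was 14.6 kcal/mol too low.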